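Pair for later reference: `CO[c:8]1[cH:5][cH:6]o[cH:4]1.CC(=O)/[CH:2]=[CH:9]/Cl>>CO[C:8]1=[CH:5][C@H:6]2O[C@@H:4]1[C@H:2](C(C)=O)[C@H:9]2Cl` and `Br[c:8]1[cH:5][cH:6]o[cH:4]1.CC(=O)/[CH:2]=[CH:9]/Cl>>CC(=O)[C@@H:2]1[C@@H:4]2O[C@@H:6]([CH:5]=[C:8]2Br)[C@H:9]1Cl`. The pair shown is made of two reactions of a single class: from left to right as drawn, a Diels-Alder reaction each time.

Same in both: one molecule on the left-hand side is the open-chain partner, with a carbon-carbon double bond C9-C2, a chlorine atom on C9 and an acetyl group on C2. Beside it, in the methoxy member and the bromo member alike, stands a five-membered ring of four carbons and one oxygen, with the oxygen between C4 and C6 and the carbons running C4, C8, C5, C6. The ring is drawn with double bonds C8-C4 and C6-C5. Each right-hand side is one molecule: a six-membered carbon ring C4, C8, C5, C6, C9, C2, with the oxygen bridging C4 and C6. New there: C6-C9 and C4-C2. C9-C2, C8-C4 and C6-C5 each drop to a single bond, and C5-C8 rises to a double bond. No bonded pair of atoms comes apart.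

The one changed group is on C8: a methoxy group in the methoxy member, a bromine atom in the bromo member. On the left-hand side, that puts it on a ring atom whose bonds change, next to C4. On the right-hand side, it is on a carbon of the C5-C8 double bond, next to C4 with its new bond to C2, and two bonds from C6.

The four numbers rest on the structures optimised at B3LYP-D3(BJ)/def2-SVP, on which the harmonic frequencies are computed at the same level; neither the level nor the medium changes: each number is a reaction energy at B3LYP-D3(BJ)/def2-SVP in the gas phase; which member has the lower, that is the more negative, reaction energy is said only for differences above 1.0 kcal/mol; both reaction energies are defined alike: the difference between the separate, relaxed molecules of the two sides, with the left-hand side subtracted; each free energy is that of ideal gases at 1 atm and 298.15 K; a product that is one molecule has less free motion than the two reactants had, and only the free energy counts that loss of entropy.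

The reaction energies in electronic energy are -14.9 kcal/mol (the methoxy member) and -11.6 kcal/mol (the bromo member): a difference of 3.3 kcal/mol, and the methoxy member lies lower.

In free energy the reaction energy of the methoxy member is 2.6 kcal/mol and that of the bromo member 5.9 kcal/mol: the methoxy member is lower in reaction energy by 3.3 kcal/mol.

On paper, the bromo member's reaction forwards and the methoxy member's backwards add up to an exchange, whose energy is the bromo member's reaction energy less the methoxy member's.

Between electronic energy and free energy the shifts in reaction energy are +17.5 kcal/mol for the methoxy member, +17.5 kcal/mol for the bromo member: the difference stays at +3.3 kcal/mol, the same to the tenth.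

Within the class (3,577 counted pairs from 3,821 reactions), signs aside, the median is 18.9 kcal/mol for a reaction energy's shift and 0.4 kcal/mol for a difference's change, and 0.8 kcal/mol bounds the change in eight pairs out of ten; ranking is possible in electronic energy for 2,301 pairs: in free energy the ranking comes out the same in 2,071, opposite in none, too close to call in 230; that count includes this pair.

Given a further pair from this class, estimate the difference in free energy by the one in electronic energy; eight times out of ten the two lie within 0.8 kcal/mol; of the 2,301 ranked pairs the ranking survives in 2,071; one reaction energy alone shifts by 18.9 kcal/mol in the median, at least double the 0.4 kcal/mol of a difference; what is measured is the change of the kind of energy, not the error of the harmonic treatment.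

In this pair the difference is the same to the tenth at both settings, within the rule's 0.8 kcal/mol; the ranking is the same both times: the methoxy member lies lower in electronic energy and in free energy.

How often such an estimate holds was counted on some computed cases of the class; for further cases it may hold less often.

On the same geometries ωB97M-V/def2-TZVP gives electronic reaction energies of -20.1 kcal/mol for the methoxy member and -16.1 kcal/mol for the bromo member. In free energy that makes -2.6 kcal/mol for the methoxy member, so the sign there depends on the level.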